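Two molecules are drawn here: a branched diene with a methyl group on one inner carbon, and an aldehyde whose carbonyl carbon hangs on a cyclopropyl ring. The product is a six-membered ring with one oxygen and one double bond. The labelled reaction is `C[C:4]([CH:6]=[CH2:8])=[CH2:7].C1CC1[CH:3]=[O:1]>>C[C:4]1=[CH:6][CH2:8][C@@H:3](C2CC2)[O:1][CH2:7]1`. Two bonds form, C8-C3 and C7-O1. To name the pair, partner A is `[CH2:8]=[CH:6][C:4](=[CH2:7])C`, which bears C4, C6, C7 and C8, and partner B is `[O:1]=[CH:3]C1CC1`, which bears O1 and C3. In the calculation, at the reactant end of the path the two partners lie side by side in one complex.

Atom by atom, the IAO charge, at B3LYP-D3(BJ)/def2-SVP, in e at the reactant end of the path, then at the transition state, then at the product end: C8 -0.29, -0.29, -0.25; C6 -0.12, -0.10, -0.16; C4 0.03, -0.02, -0.01; C7 -0.31, -0.13, -0.04; C3 0.27, 0.16, 0.11; O1 -0.39, -0.44, -0.40.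

C3 is the carbonyl carbon of the aldehyde, with the cyclopropyl ring on one side and O1 on the other, and among the labelled atoms C3 has become more negative by 0.11 e on the way to the transition state, more than any other. C7 is the methylene end of the diene next to the methyl-bearing carbon C4, the end that meets the oxygen, and on the way to the transition state C7 has become more positive by 0.18 e: the largest such shift among the labelled atoms. For the diene counted as one unit with its methyl group, partner A as a whole bears a net charge of +0.19 e at the transition state: it has given up that much negative charge to the other partner.

Once more in the order reactant end of the path, transition state, product end, the bonds that change have these Wiberg orders (IAO basis, at B3LYP-D3(BJ)/def2-SVP): C8-C3 0.00, 0.44, 0.99; C7-O1 0.00, 0.38, 0.98; C6-C4 1.07, 1.39, 1.86; C8-C6 1.92, 1.44, 1.03; C4-C7 1.86, 1.43, 1.00; C3-O1 1.88, 1.44, 0.94.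

C8-C3 makes up 57% of the stretching of the two forming bonds in the transition state's imaginary mode (550i cm-1): the largest share. The reacting atoms form a ring of six atoms at the exo transition state, and C3 and C7 each sit at a corner where one old double bond and one new single bond meet. Added up over the changing bonds that end at one atom, the Wiberg orders at the reactant end of the path, at the transition state and at the product end come to: C3 (C8-C3 and C3-O1): 1.88, 1.88, 1.93, the same within 0.10 at all three; C7 (C7-O1 and C4-C7): 1.86, 1.81, 1.98, at the transition state neither lowest nor highest by as much as 0.10.

For bringing the diene and the cyclopropyl aldehyde up to this saddle point, the computed cost is a barrier of 31.6 kcal/mol in electronic energy above the separated molecules at ωB97M-V/def2-TZVP//B3LYP-D3(BJ)/def2-SVP in the gas phase.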